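The ring in which the bonds change holds five reacting atoms at the transition state, and the reaction as drawn shows where they come from: `[CH:8]#[N+:6][NH-:3].O=C1C=CC(=O)N1C[CH:7]=[CH2:1]>>O=C1C=CC(=O)N1C[C@H:7]1[NH:3][N:6]=[CH:8][CH2:1]1`.

What does each partner bring to that ring? The partner `[CH:8]#[N+:6][NH-:3]` brings a chain of three atoms. C8 carries one hydrogen, N6 stands in the middle with the formal plus charge, and N3 carries one hydrogen and the formal minus charge. The partner `[CH2:1]=[CH:7]CN1C(=O)C=CC1=O` brings two atoms, C7 and C1, the double bond of an allyl group whose methylene link is attached to the imide nitrogen.

Which ends are joined? The labels pair them up. C8 is joined to the terminal carbon C1, and N3 is joined to C7, the carbon that carries the methylene link. C8-C1 is a new bond and N3-C7 is a new bond, and these are the two bonds that form.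

What becomes of the bonds already there? C1-C7 drops to a single bond. C8-N6 is triple as drawn in the reactant and double as drawn in the product. N6-N3 is drawn single on both sides, and the formal charges are gone from the product as drawn.

Does a hydrogen change place? None does: N3, C8 and C7 each keep one and C1 keeps two. The imide ring also stands as drawn on both sides, with its carbon-carbon double bond and both carbonyl groups, and none of its atoms carries a label.

What is formed? The product is `O=C1C=CC(=O)N1C[C@@H:7]1[CH2:1][CH:8]=[N:6][NH:3]1`. Its new ring as drawn has five atoms: N3 with its hydrogen, N6 doubly bonded to C8, the methylene C1, and C7, which carries the side chain to the imide.

How high is the saddle point of this ring closure?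

Each number in a solvent rests on single points at the gas-phase geometries, in electronic energy at B3LYP-D3(BJ)/def2-SVP, and is set against the gas phase; the barrier is counted from the complex of the two partners; up to 0.5 kcal/mol counts as about the same. For the closure of this ring the calculation finds a barrier of 9.5 kcal/mol in the gas phase. In acetonitrile the conductor-like model raises the barrier by 1.3 kcal/mol and SMD raises it by 1.0 kcal/mol. In toluene the conductor-like model raises the barrier by 0.7 kcal/mol and SMD raises it by 0.4 kcal/mol: the second counts as about the same as in the gas phase. Of the two solvents in the conductor-like model, acetonitrile gives the higher barrier, by 0.6 kcal/mol.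

By charge is meant the IAO charge. The labelled atoms are C8, N6 and N3 of the chain and C7 and C1 of the allyl double bond, where C8-C1 and N3-C7 form, C1-C7 drops to a single bond, and C8-N6 is triple as drawn on the left and double as drawn on the right. Signs aside, the labelled atoms bear 0.19 e less charge at the transition state than at the reactant end of the path. In every 100 steps computed alike whose labelled atoms bear over 0.10 e less charge, signs aside, at the transition state, acetonitrile in the conductor-like model lowers the barrier in 31, raises it in 33 and leaves it about the same in 36: this step belongs to the 33 with the higher barrier; in SMD acetonitrile raises this step's barrier.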